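Begin at the reactant end of the path, and take nothing on trust that the structures cannot show. The step as drawn is `C[C:5]#[N+:6][N-:7][C:8](F)=[CH2:2]>>C[C:5]1=[N:6][N:7]=[C:8](F)[CH2:2]1`.

As drawn, from left to right, this step is a 1,5-electrocyclisation of an N-vinyl nitrile imine.

Read the left side atom by atom. C5 carries a methyl group and is drawn with a triple bond to N6. N6 bears the formal plus charge; N7, joined to it, bears the formal minus charge. N7 is bonded to C8, which holds the fluorine and a double bond to the methylene end, C2. Check the connections: C5, N6, N7, C8 and C2 are joined in an open chain, so a bond between its two end atoms closes a ring.

Now the right side. The drawn product holds a five-membered ring and no formal charges. C5-C2 forms, and it is the one new bond of the step. C5-N6 is drawn triple on the left and double on the right. C8-C2 drops to a single bond, and N7-C8 rises to a double bond. N7-N6 is drawn single on both sides. The methyl group stays on C5 and the fluorine stays on C8.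

Energies and bond orders need a convention. Barriers are counted from the minimum at the reactant end of the path; unless something else is named they are given in electronic energy, in the gas phase, at B3LYP-D3(BJ)/def2-SVP. By bond order is meant the Wiberg bond order in the IAO basis.

The bond to watch is C5-C2. How long is it at the opening of the stretch in which the bonds change, and where does the energy stand? 1% into the stretch of the path in which the bonds change, the electronic energy at B3LYP-D3(BJ)/def2-SVP in the gas phase stands at 13.7 kcal/mol above the minimum at the reactant end of the path; C5-C2 is 2.71 Å long (bond order 0.13).

Where does the transition state lie? The transition state comes at 28% of the stretch of the path in which the bonds change.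

How high is the climb to it? The calculation finds an 18.6 kcal/mol barrier in electronic energy above the minimum at the reactant end of the path at B3LYP-D3(BJ)/def2-SVP in the gas phase. Beside it stands a 16.1 kcal/mol barrier in electronic energy above the minimum at the reactant end of the path at ωB97M-V/def2-TZVP//B3LYP-D3(BJ)/def2-SVP in the gas phase.

How far has the bond change come at that transition state? Judged by how far the bond change has come at the transition state, 27% (under 40% early, over 60% late), the transition state is early; the per cent of the stretch says where it lies on the way, which is another measure. Along the path the bonds change in one stage.

A sceptic still wants the midpoint of the new bond itself. Where on the path is C5-C2 half changed? C5-C2 is half changed at 46% of the stretch of the path in which the bonds change.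

And how long is C5-C2 once the path has passed that mark, and where does the energy stand there? 51% into the stretch of the path in which the bonds change, the electronic energy at B3LYP-D3(BJ)/def2-SVP in the gas phase stands at 12.9 kcal/mol above the minimum at the reactant end of the path; C5-C2 is 2.18 Å long (bond order 0.60).

The point at 51% of that stretch is not the path's end: its energy stands 49.8 kcal/mol above the minimum at the product end of the path. The calculation gives the step a -36.9 kcal/mol reaction energy in electronic energy between the minima at the two ends of the path at B3LYP-D3(BJ)/def2-SVP in the gas phase. B3LYP-D3(BJ)/def2-SVP puts this step's reaction energy too high: on the same geometries ωB97M-V/def2-TZVP gives -47.4 kcal/mol.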